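B: In this step, which bond runs ahead at the transition state, the one forming or the one breaking?

A: Start from the drawing: `CC(=O)O/[CH:1]=[CH:3]/[CH2:6][N:5]=[N+:2]=[N-:7]>>CC(=O)O[C@H:1]([CH:3]=[CH2:6])[N:7]=[N+:2]=[N-:5]`. As drawn, from left to right, this step is a [3,3]-sigmatropic shift of an allylic azide (Winstein rearrangement).

B: Which bonds have to change?

A: One bond forms, N7-C1, and one breaks, N5-C6. C1-C3 drops to a single bond and C6-C3 rises to a double bond. The three nitrogens N5, N2 and N7 stay linked in one chain, and in the product N7 is the end bonded to carbon.

B: What stands on the reacting atoms?

A: C1 bears the acetoxy group and one hydrogen, and C6 is a methylene end. So the azide leaves a methylene carbon and arrives at a carbon that carries oxygen.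

B: Does the new bond wait for the old one to go? How many stages does the path have?

A: Along the path the bonds change in one stage. N7-C1 at the transition state, 2.14 Å, is shorter than N5-C6, 2.19 Å.

B: And in bond order, how far has each come?

A: Charges are IAO charges and bond orders are Wiberg bond orders in the IAO basis, at B3LYP-D3(BJ)/def2-SVP. In the calculation, the two bonds stand at an N7-C1 bond order of 0.32 at the transition state and an N5-C6 bond order of 0.31. N7-C1 has made 33% of its change in bond order, and N5-C6 has made 68% of its change in bond order. Along the path N7-C1 lags behind N5-C6.

B: Where does that put the saddle point between reactant and product?

A: The two forming and breaking bonds have made 50% of their change in bond order on average at the transition state, and this is a central transition state.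

B: What about the charges: does N7 take on electrons as it reaches C1?

A: The path opens with a charge of -0.19 e on N7 at the reactant end of the path and comes to a charge of -0.33 e on N7 at the transition state. The carbon partner runs from a charge of 0.05 e on C1 at the reactant end of the path to a charge of 0.15 e on C1 at the transition state.

B: How high is the climb, and where does the step end?

A: Barriers are counted from the reactant at its lowest located minimum; unless something else is named they are given in enthalpy, in the gas phase, at ωB97M-V/def2-TZVP//B3LYP-D3(BJ)/def2-SVP. The calculation gives a barrier of 24.7 kcal/mol in enthalpy above the reactant at its lowest located minimum at ωB97M-V/def2-TZVP//B3LYP-D3(BJ)/def2-SVP in the gas phase. The step closes with a -1.3 kcal/mol reaction energy in enthalpy between the separate, relaxed molecules of the two sides at ωB97M-V/def2-TZVP//B3LYP-D3(BJ)/def2-SVP in the gas phase.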